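`CC(=O)[N-:9][N+:8](C)=[CH2:6].CN(C)[CH:5]=[CH2:7]`

The bonds to be made are C6-C7 and N9-C5, between the two molecules of the reaction as drawn: `CC(=O)[N-:9][N+:8](C)=[CH2:6].CN(C)[CH:5]=[CH2:7]>>CC(=O)[N:9]1[N:8](C)[CH2:6][CH2:7][C@@H:5]1N(C)C`. As drawn, from left to right, this step is a 1,3-dipolar cycloaddition of an azomethine imine to an alkene. On the left stands `CC(=O)[N-:9][N+:8](C)=[CH2:6]`. Its three-atom chain runs from N9, which bears an acetyl group and a formal negative charge, through N8, which bears a methyl group and a formal positive charge, to C6, a methylene end joined to N8 by a double bond. The alkene is `CN(C)[CH:5]=[CH2:7]`, in which C5 bears a dimethylamino group and one hydrogen, and C7 is a methylene end joined to C5 by a double bond. On the right stands `CC(=O)[N:9]1[N:8](C)[CH2:6][CH2:7][C@@H:5]1N(C)C`, a neutral molecule with no formal charge on either ring nitrogen. C6-C7 forms between the two methylene ends, and N9-C5 forms between the acylated nitrogen and the carbon that bears the dimethylamino group. No bond breaks outright. C6-N8 drops to a single bond, and C7-C5 drops to a single bond. The new ring has five members: N9, N8, C6, C7 and C5. C5 is bonded to two nitrogens, N9 in the ring and the dimethylamino nitrogen outside it, and is drawn as a stereocentre. The energies are electronic, in the gas phase; by reaction energy is meant the difference between the separate, relaxed molecules of the two sides; both levels are run on one set of geometries, from B3LYP-D3(BJ)/def2-SVP. At B3LYP/def2-SVP this step's reaction energy is -34.1 kcal/mol; at B3LYP-D3(BJ)/def2-SVP it is -43.8 kcal/mol; the shift is -9.7 kcal/mol. Within the class, over 238 counted steps, the shift has its median at -8.8 kcal/mol; -10.7 kcal/mol to -7.3 kcal/mol holds eight of ten; among those counted, this step lies inside that span. As to a further step of the class, the class's rule gives that step's reaction energy at B3LYP-D3(BJ)/def2-SVP as the one at B3LYP/def2-SVP less 8.8 kcal/mol, give or take 1.9 kcal/mol, as far as that span reaches from the median; the margin tells how well the one level can stand in for the other in this class, not how accurate either is. This step by the rule: -34.1 kcal/mol less 8.8 kcal/mol comes to -42.9 kcal/mol, where B3LYP-D3(BJ)/def2-SVP gives -43.8 kcal/mol, a gap of 0.9 kcal/mol, inside the margin.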